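Could you show me which way round the cyanomethyl azide adds to the difluorophenyl alkyne, and how high each barrier is?

Let us begin with what the drawings show. The azide is `N#CC[N:4]=[N+:6]=[N-:7]`: N4 carries the cyanomethyl group, N6 stands in the middle of the chain, and N7 is the terminal nitrogen with no substituent. The cyano group sits on the methylene carbon attached to N4. The alkyne is `Fc1cc(F)cc([C:5]#[CH:2])c1`: C5 carries the difluorophenyl ring, and C2 is the terminal carbon with its hydrogen.

Each end of the azide can bond to either alkyne carbon, so there are two ways to close the ring. Either way the product holds a five-membered ring of three nitrogens and two carbons, and two new bonds form. One path is the substituted carbon at terminal nitrogen path, drawn as `N#CC[N:4]=[N+:6]=[N-:7].Fc1cc(F)cc([C:5]#[CH:2])c1>>N#CC[n:4]1[n:6][n:7][c:5](-c2cc(F)cc(F)c2)[cH:2]1`: N4-C2 forms, N7-C5 forms, and the product is `N#CC[n:4]1[cH:2][c:5](-c2cc(F)cc(F)c2)[n:7][n:6]1`. In that product C5 is bonded to N7, and the ring atom C2 stands between the two groups. The other is the substituted carbon at substituted nitrogen path, drawn as `N#CC[N:4]=[N+:6]=[N-:7].Fc1cc(F)cc([C:5]#[CH:2])c1>>N#CC[n:4]1[n:6][n:7][cH:2][c:5]1-c1cc(F)cc(F)c1`: N4-C5 forms, N7-C2 forms, and the product is `N#CC[n:4]1[n:6][n:7][cH:2][c:5]1-c1cc(F)cc(F)c1`. Here the two groups end up on neighbouring ring atoms, N4 and C5.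

What would one expect from these drawings alone? Let me tell you how a blind forecaster would argue. The forecaster reasoned that the cyano group would pull density out of the azide. It reasoned that the two fluorines would pull density out of the alkyne through the aryl ring. The forecaster thought that this would leave the frontier interaction roughly balanced. It expected the larger orbital lobe of the alkyne to sit on C2 and the donor lobe of the azide to sit on N4, a pairing that would form N4-C2. The forecaster judged that this pairing should weigh slightly more than the other. The forecaster argued that the path joining C5 to N4 would force the difluorophenyl ring and the cyanomethyl group toward one another. It thought that the path joining C5 to N7 would avoid this contact. The forecaster expected that the substituted carbon at terminal nitrogen path would have the lower barrier, and it guessed a size for the gap.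

What follows is electronic energy at ωB97M-V/def2-TZVP on geometries from B3LYP-D3(BJ)/def2-SVP in the gas phase, with each barrier counted from the separated molecules, wherever nothing else is named. The blind forecast that the substituted carbon at terminal nitrogen path would have the lower barrier does not hold: the barrier in electronic energy above the separated molecules at ωB97M-V/def2-TZVP//B3LYP-D3(BJ)/def2-SVP in the gas phase on the substituted carbon at substituted nitrogen path, 17.7 kcal/mol, is lower than that on the substituted carbon at terminal nitrogen path, 19.9 kcal/mol. In the calculation, the barrier in electronic energy above the separated molecules at ωB97M-V/def2-TZVP//B3LYP-D3(BJ)/def2-SVP in the gas phase of the substituted carbon at substituted nitrogen path lies 2.2 kcal/mol below that of the substituted carbon at terminal nitrogen path. The substituted carbon at substituted nitrogen path is favoured over the substituted carbon at terminal nitrogen path, of the paths computed. On the size of that gap, the blind forecast of 1.5 kcal/mol for the gap by which the substituted carbon at terminal nitrogen path would lie below the other, both barriers taken in electronic energy above the separated molecules at ωB97M-V/def2-TZVP//B3LYP-D3(BJ)/def2-SVP in the gas phase, came out 3.7 kcal/mol too large.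

How far have the bonds come at each saddle point? To answer that we need a yardstick. The bond orders are of Wiberg's kind, in the IAO basis and the charges are IAO charges, at B3LYP-D3(BJ)/def2-SVP. Start with the substituted carbon at terminal nitrogen path. There, N4-C2 has made 23% of its change in bond order at the transition state of the substituted carbon at terminal nitrogen path, and N7-C5 has made 20% of its change in bond order. At the transition state of the substituted carbon at terminal nitrogen path, N4-C2 and N7-C5 are about equally far along. Turn now to the substituted carbon at substituted nitrogen path, where N4-C5 has made 19% of its change in bond order at the transition state of the substituted carbon at substituted nitrogen path, and N7-C2 has made 25% of its change in bond order. The transition state is early in both paths.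

What about the charges at those two saddle points? The two paths are about the same in the charge on N4 and the charge on N7, all at the transition state. Now look at the two alkyne carbons. The calculation places a charge of -0.18 e on C2 at the transition state of the substituted carbon at terminal nitrogen path and a charge of -0.04 e on C5. The same two atoms on the rival path carry a charge of -0.20 e on C2 at the transition state of the substituted carbon at substituted nitrogen path and a charge of -0.01 e on C5.

Beyond the saddle points lie the two products. For these, the reaction energy in electronic energy between the separate, relaxed molecules of the two sides at ωB97M-V/def2-TZVP//B3LYP-D3(BJ)/def2-SVP in the gas phase on the substituted carbon at substituted nitrogen path, -72.8 kcal/mol, is higher than that on the substituted carbon at terminal nitrogen path, -74.6 kcal/mol. For a second look at the barriers, the barrier in electronic energy above the separated molecules at B3LYP-D3(BJ)/def2-SVP in the gas phase on the substituted carbon at substituted nitrogen path, 11.8 kcal/mol, is lower than that on the substituted carbon at terminal nitrogen path, 14.3 kcal/mol.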